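The bonds to be made and broken can be read off `Fc1ccccc1[C:4](=[O:1])[SiH3:6]>>Fc1ccccc1[C:4][O:1][SiH3:6]`: Si6-O1 forms, Si6-C4 breaks, and C4-O1 drops to a single bond. The step drawn here, read from left to right, is a 1,2-shift of silicon from carbon to oxygen in an acylsilane. One molecule goes in and one comes out: the atoms are the same on both sides, and only their connections differ. In the reactant, C4 is the carbonyl carbon, and counting bond lines gives it four: two to O1, one to Si6 and one to a benzene ring. That ring has six carbons and carries one fluorine. The fluorine stands ortho, on the ring carbon next to the one joined to C4. O1 is bonded to C4 alone and bears no hydrogen. Si6 bears three hydrogens, and its fourth bond goes to C4. No atom on either side is drawn with a formal charge. The ring and its fluorine take no part in the bond changes: the bond from C4 to the ring stays in place, and the three hydrogens stay on Si6. The product is a carbene. New in it is the Si6-O1 bond, and O1 now bridges C4 and Si6. C4 now bears just two bonds, one to O1 and one to the ring, with no hydrogen on it. On geometries from B3LYP-D3(BJ)/def2-SVP throughout: electronic energies in the gas phase, with barriers from the reactant at its lowest located minimum. 29.8 kcal/mol at M06-2X/def2-TZVP, 29.6 kcal/mol at ωB97M-V/def2-TZVP: this step's barrier moves by -0.2 kcal/mol between the two. Of its class 77 steps are computed alike: for them that move has a median of -0.2 kcal/mol, and eight of ten lie between -0.4 kcal/mol and 0.0 kcal/mol: this step lies inside that span. The class's median move, -0.2 kcal/mol, is small: what counts on a next step of this class computed alike is the allowance: the barrier at M06-2X/def2-TZVP with the median added came within 0.2 kcal/mol of the barrier at ωB97M-V/def2-TZVP in eight of ten or more of these steps. For this step the sum is 29.6 kcal/mol and the barrier at ωB97M-V/def2-TZVP 29.6 kcal/mol: 0.0 kcal/mol apart, within the allowance; with nothing added the two barriers lie 0.2 kcal/mol apart; this step is one of the 77 steps counted.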